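The question is what separates the ring opening of `O=C1C=C(c2ccccc2)[C@H]1C1CC1` to the E-alkene from its ring opening to the Z-alkene, and how high each barrier is.

The ring of the reactant has four carbon atoms. Its labelled form is `O=[C:8]1[CH:5]=[C:9](c2ccccc2)[C@H:6]1C1CC1`. C8 carries the carbonyl oxygen and is bonded to C5 and C6. C5 carries one hydrogen and shares the ring's double bond with C9. C9 carries the phenyl group. C6 is the saturated ring carbon, with one hydrogen and the cyclopropyl group, and it stands between C9 and C8.

Both paths change the same bonds, written out for the E-alkene in `O=[C:8]1[CH:5]=[C:9](c2ccccc2)[C@H:6]1C1CC1>>O=[C:8]=[CH:5]/[C:9](c1ccccc1)=[CH:6]\C1CC1`. C8-C6 breaks, C8-C5 rises to a double bond, C9-C6 rises to a double bond and C5-C9 drops to a single bond. The ring is gone and a ketene unit stands at the end of an open chain. The fork lies in the geometry at the new double bond between C9 and C6, and each path carries the name of its product. In the E-alkene, `O=[C:8]=[CH:5]/[C:9](=[CH:6]\C1CC1)c1ccccc1`, the cyclopropyl group stands cis to C5. In the Z-alkene, `O=[C:8]=[CH:5]/[C:9](=[CH:6]/C1CC1)c1ccccc1`, it stands cis to the phenyl group on C9.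

From these structures the forecaster pictured a conrotatory opening. The forecaster reasoned that the cyclopropyl group would swing inward toward C5 on the E-alkene path and outward on the Z-alkene path. The forecaster argued that a strong donor through the sigma framework should turn outward. An inward turn would push its filled orbital into the forming pi system. The forecaster mistakenly thought that an inward turn should also press the group against the hydrogen on C5, but that hydrogen points outward from the opening ring, away from the group. The phenyl group on C9 was thought to be able to twist aside on the outward path. The forecaster expected that the Z-alkene path would have the lower barrier, and it guessed a definite size for the gap.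

Unless something else is named, an energy here is an electronic energy at ωB97M-V/def2-TZVP on geometries from B3LYP-D3(BJ)/def2-SVP in the gas phase, and a barrier is counted from the reactant at its lowest located minimum.

Now the two barriers. The blind forecast that the Z-alkene path would have the lower barrier holds: the barrier in electronic energy above the reactant at its lowest located minimum at ωB97M-V/def2-TZVP//B3LYP-D3(BJ)/def2-SVP in the gas phase on the Z-alkene path, 26.8 kcal/mol, is lower than that on the E-alkene path, 31.2 kcal/mol.

The width of the gap comes next. The blind forecast of 5.0 kcal/mol for the gap by which the Z-alkene path would lie below the other, both barriers taken in electronic energy above the reactant at its lowest located minimum at ωB97M-V/def2-TZVP//B3LYP-D3(BJ)/def2-SVP in the gas phase, came out 0.6 kcal/mol too large, which counts as a hit.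

Set side by side, the Z-alkene path is favoured over the E-alkene path, of the paths computed. In numbers, the barrier in electronic energy above the reactant at its lowest located minimum at ωB97M-V/def2-TZVP//B3LYP-D3(BJ)/def2-SVP in the gas phase of the Z-alkene path lies 4.4 kcal/mol below that of the E-alkene path.

What sets the two transition states apart? The bond to watch is C8-C6, the one bond that breaks. The bond orders are of Wiberg's kind, in the IAO basis, at B3LYP-D3(BJ)/def2-SVP. How far has C8-C6 come at each saddle point? The share of its change in bond order that C8-C6 has made at the E-alkene transition state, 58%, and that at the Z-alkene transition state, 56%, are about the same. On the place of each saddle point along its path, the transition state is central in both paths.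

The products are the next thing to compare, the E-alkene and the Z-alkene with their ketene units. The reaction energy in electronic energy between the separate, relaxed molecules of the two sides at ωB97M-V/def2-TZVP//B3LYP-D3(BJ)/def2-SVP in the gas phase on the E-alkene path, 1.3 kcal/mol, and that on the Z-alkene path, 1.4 kcal/mol, are about the same.

One comparison remains. The barrier in electronic energy above the reactant at its lowest located minimum at B3LYP-D3(BJ)/def2-SVP in the gas phase on the Z-alkene path, 23.7 kcal/mol, is lower than that on the E-alkene path, 28.2 kcal/mol.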